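Which bonds change, and between which atoms, when a diazo compound with a methyl and an ethyl group on its carbon meets an alkene that carries a methylthio group? The ring of atoms in which the bonds change, at the saddle point of `CC[C:9](C)=[N+:8]=[N-:1].CS[CH:5]=[CH2:7]>>CC[C@:9]1(C)[N:8]=[N:1][CH2:7][C@H:5]1SC`, has five members: C9, N8, N1, C7 and C5. As drawn, from left to right, this step is a 1,3-dipolar cycloaddition of a diazo compound to an alkene.

The diazo compound `CC[C:9](C)=[N+:8]=[N-:1]` is a chain of three atoms. Its carbon, C9, bears a methyl group and an ethyl group and has no hydrogen. C9 is joined by a double bond to the middle atom N8, which carries the formal positive charge. N8 is joined by a double bond to the terminal nitrogen N1, which carries the formal negative charge. The alkene `CS[CH:5]=[CH2:7]` is a vinyl sulfide. Its carbon C5 bears one hydrogen and the sulfur of the methylthio group, and C7 is the methylene end. C5 and C7 are joined by a double bond.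

Two bonds form, each joining an end of the three-atom chain to an end of the alkene. C9-C5 forms, between the carbon of the diazo compound and the sulfur-bearing carbon of the alkene. N1-C7 forms, between the terminal nitrogen and the methylene end. N8 receives no new bond. C9-N8 drops to a single bond. C5-C7 drops to a single bond. Neither molecule loses an atom.

The product `CC[C@:9]1(C)[N:8]=[N:1][CH2:7][C@H:5]1SC` is a five-membered ring closed by the two new bonds, with a double bond between the two ring nitrogens and no formal charges. C9 now bears four groups and C5 bears its methylthio group inside a ring, and both are drawn with a defined configuration.

Counted from the separated molecules; in this class two molecules meet at the saddle point; all at B3LYP-D3(BJ)/def2-SVP in the gas phase, the geometries and harmonic frequencies too. Added here is the change in zero-point energy, the energy that a molecule's vibrations keep even at absolute zero. 11.5 kcal/mol in electronic energy, 12.8 kcal/mol with zero-point energy: a correction of +1.3 kcal/mol. 641 reactions counted for the class: a median correction of +1.6 kcal/mol, four in five between +1.2 kcal/mol and +2.0 kcal/mol. Adding 1.6 kcal/mol to the electronic barrier of each of these reactions gave the one with zero-point energy to within 0.4 kcal/mol in at least four cases in five: the margin to keep. This reaction's own sum, 13.1 kcal/mol, misses the computed 12.8 kcal/mol by 0.3 kcal/mol: inside the margin.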